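What is each molecule on the two sides of the step `COC(=O)[C@:8]12[C@@H](C=O)[C@H](C)[C@H:3]([CH:5]=[CH:6]1)[O:7][C:4]2=O>>COC(=O)[C:8]1=[CH:6][CH:5]=[CH:3][C@@H](C)[C@@H]1C=O.O=[C:4]=[O:7]`, and which bonds between the labelled atoms are gone and which are new?

On the left, C8 carries a methyl ester group, the lactone carbonyl carbon C4, the alkene carbon C6 and a ring carbon that bears a formyl group. C3 carries one hydrogen and is bonded to O7, to the alkene carbon C5 and to a ring carbon that bears a methyl group. As drawn, from left to right, this step is a retro-Diels-Alder loss of carbon dioxide from the bicyclic adduct of a 2-pyrone and an alkene.

The reactant has two bridgehead carbons, joined by three bridges of two atoms each: two alkene carbons, a lactone carbon with its ring oxygen, and the two saturated carbons with the formyl and methyl groups. Any two of these bridges make up a six-membered ring. The lactone bridge runs from C8 through C4 and O7 to C3, with a carbonyl oxygen on C4.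

On the right stand two molecules. One is carbon dioxide, made up of C4, O7 and the carbonyl oxygen of C4. The other is a cyclohexadiene.

Two bonds break: C8-C4 is lost and C3-O7 is lost. Each of them joins the lactone bridge to a bridgehead. C8-C6 rises to a double bond, C5-C3 rises to a double bond, C6-C5 drops to a single bond, and O7-C4 rises to a double bond. In the product ring, the diene runs from C8 to C3. C8 bears the methyl ester group and is bonded to the formyl-bearing carbon, and C3 is bonded to the methyl-bearing carbon.

Electronic energies in the gas phase are used throughout; one set of geometries, optimised at B3LYP-D3(BJ)/def2-SVP, serves both levels; by reaction energy is meant the difference between the separate, relaxed molecules of the two sides. For this step the calculation gives a reaction energy of -10.7 kcal/mol at B3LYP-D3(BJ)/def2-SVP and of -17.6 kcal/mol at B3LYP-D3(BJ)/def2-TZVP: a shift of -6.9 kcal/mol. For this class (384 counted steps), the shift has a median of -6.7 kcal/mol, eight of ten from -7.5 kcal/mol to -6.2 kcal/mol; among those counted, this step lies inside that span. For a further step in this class, take 6.7 kcal/mol off the value at B3LYP-D3(BJ)/def2-SVP, and the result estimates its reaction energy at B3LYP-D3(BJ)/def2-TZVP; the margin is 0.8 kcal/mol, that span's farthest reach from its median; such a margin covers the move from one level to the other and says nothing of the error left at the second. This step by the rule: -10.7 kcal/mol less 6.7 kcal/mol comes to -17.4 kcal/mol, against -17.6 kcal/mol at B3LYP-D3(BJ)/def2-TZVP; 0.2 kcal/mol apart, inside the margin. This step's reaction energy is better taken from ωB97M-V/def2-TZVP, which on the same geometries gives -8.2 kcal/mol.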